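`C[N:7](C)[CH:4](C)C.C[C:1](N)=[O:5]`

N7-C1, C4-O5 and C4-N7 are the bonds to be made and broken in `C[N:7](C)[CH:4](C)C.C[C:1](N)=[O:5]>>C[C@:1](N)([O:5][CH:4](C)C)[N:7](C)C`. A class means here the same pattern of bonds that form, break or change their order, between the same elements; its members are steps of two public data sets, computed anew.

What are the two molecules? The first is a tertiary amine. Its nitrogen, N7, carries two methyl groups and the isopropyl carbon C4, and C4 carries one hydrogen and two methyl groups beside N7. The second is acetamide. Its carbonyl carbon C1 carries a methyl group and an amino group and is doubly bonded to the oxygen O5. Every structure is drawn neutral, with no formal charge on any atom.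

Which bond does what? N7-C1 forms, joining the amine nitrogen to the carbonyl carbon. C4-O5 forms, joining the isopropyl carbon to the carbonyl oxygen. C4-N7 breaks, so the isopropyl group is lost from N7 and ends on O5. C1-O5 drops to a single bond. The methyl and amino groups on C1 and the methyl groups on N7 and C4 stand unchanged on both sides.

What do the reacting atoms form at the saddle point? They form a ring of four atoms: C1, O5, C4 and N7. Around it run N7-C1, C1-O5, C4-O5 and C4-N7, the four bonds that change.

What is new in the product? C1 now bears four single bonds, to its methyl group, its amino group, O5 and N7, and it is drawn with a defined configuration. O5 links C1 to the isopropyl group.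

Electronic energies in the gas phase, barriers from the separated molecules; both levels on geometries from B3LYP-D3(BJ)/def2-SVP. The barrier of this step: 73.5 kcal/mol at M06-2X/def2-TZVP; 71.7 kcal/mol at ωB97M-V/def2-TZVP; the move, -1.8 kcal/mol. Among the 121 steps of its class computed alike the median move is -1.0 kcal/mol; between -2.4 kcal/mol and -0.1 kcal/mol lie eight of ten: this step lies inside that span. What to allow for on a next step of this class computed alike: 1.4 kcal/mol around the barrier at M06-2X/def2-TZVP with the class's median added, as in eight of ten or more of these steps. For this step the sum is 72.5 kcal/mol and the barrier at ωB97M-V/def2-TZVP 71.7 kcal/mol: 0.8 kcal/mol apart, within the allowance; without the median added the miss is 1.8 kcal/mol; this step is itself among the 121 steps counted.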